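Question: for the reaction `CC(C)/[CH:5]=[S+:3]/[O-:4].CN(C)C(=O)[C:9]#[CH:6]>>CC(C)[C@H:5]1[S:3][O:4][C:9](C(=O)N(C)C)=[CH:6]1`, how high is the barrier, where on the path does the transition state lie, and how do the two new bonds change relative to each other?

Answer: Two bonds have to be made, C5-C6 and O4-C9, and no bond is broken outright. C5-S3 is drawn as a double bond in `CC(C)/[CH:5]=[S+:3]/[O-:4]` and drops to a single bond. C6-C9 is the triple bond of `[CH:6]#[C:9]C(=O)N(C)C` and stands as a double bond in the drawn product. S3-O4 is drawn single on both sides. In the first partner, S3 carries a formal positive charge and O4 a formal negative charge, and C5 bears the isopropyl group and one hydrogen. In the second partner, C6 bears a hydrogen and C9 bears the dimethylamide group, so the two alkyne carbons differ. The drawing joins C5 to C6 and O4 to C9. The product `CC(C)[C@@H:5]1[CH:6]=[C:9](C(=O)N(C)C)[O:4][S:3]1` therefore holds a ring of five atoms, in the order C5, S3, O4, C9, C6, and its formal charges are gone.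

As drawn, from left to right, this step is a 1,3-dipolar cycloaddition of a sulfine (a thiocarbonyl oxide) to an alkyne.

The drawing leaves several matters open. How high is the barrier, and where along the path does the transition state lie? Do C5-C6 and O4-C9 change together, or one after the other? Does the path run through in one go, or does it stop at an intermediate?

Two conventions come in here, one for the bonds and one for the heights. For the bonds, by bond order is meant the Wiberg bond order in the IAO basis, by charge the IAO charge. For the heights, what follows is electronic energy at B3LYP-D3(BJ)/def2-SVP in the gas phase wherever nothing else is named, with each barrier counted from the complex of the two partners.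

The saddle point is the first place to inspect. The transition state comes at 35% of the stretch of the path in which the bonds change, and judged by how far the bond changes have come, the transition state is early. The two new contacts are what to look at there. At 35% of the stretch of the path in which the bonds change the electronic energy at B3LYP-D3(BJ)/def2-SVP in the gas phase is 20.1 kcal/mol above the complex of the two partners, with C5-C6 at 2.09 Å (bond order 0.41), O4-C9 at 2.36 Å (0.22). Which of the two has come further at this point? C5-C6 is further along than O4-C9 at the transition state. In the calculation the climb to the saddle point comes out as a barrier of 20.1 kcal/mol in electronic energy above the complex of the two partners at B3LYP-D3(BJ)/def2-SVP in the gas phase. Beside it stands a barrier of 26.7 kcal/mol in electronic energy above the complex of the two partners at ωB97M-V/def2-TZVP//B3LYP-D3(BJ)/def2-SVP in the gas phase.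

Beyond the saddle point the eye goes to O4-C9, the contact that closes the ring. At 49% of the stretch of the path in which the bonds change the electronic energy at B3LYP-D3(BJ)/def2-SVP in the gas phase is 16.1 kcal/mol above the complex of the two partners, with C5-C6 at 1.87 Å (bond order 0.68), O4-C9 at 2.23 Å (0.37). How do the two bonds run along the whole path? Along the path O4-C9 lags behind C5-C6. The place of each bond's midpoint gives the measure of this. C5-C6 reaches half of its change at 41% of the stretch of the path in which the bonds change, and O4-C9 reaches half of its change at 62% of that stretch. What of an intermediate on the way? The path runs in one stage.

The last place to inspect lies in the closing part of the stretch, and the same two distances are what to read there. At 99% of the stretch of the path in which the bonds change the electronic energy at B3LYP-D3(BJ)/def2-SVP in the gas phase is 34.6 kcal/mol below the complex of the two partners, with C5-C6 at 1.55 Å (bond order 0.99), O4-C9 at 1.46 Å (0.97). The point at 99% of that stretch is not the path's end: its energy stands 19.7 kcal/mol above the minimum at the product end of the path. The calculation gives a reaction energy in electronic energy between the minima at the two ends of the path at B3LYP-D3(BJ)/def2-SVP in the gas phase that comes to -54.3 kcal/mol. A basis as small as def2-SVP describes oxidised sulfur poorly. This step's reaction energy is better taken from ωB97M-V/def2-TZVP, which on the same geometries gives -45.6 kcal/mol.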